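`F[C:8][F:9].CC[C:6]#[C:3]OC(F)(F)F`

Bonds to make: C8-C6 and C8-C3, with none to break, as drawn in `F[C:8][F:9].CC[C:6]#[C:3]OC(F)(F)F>>CC[C:6]1=[C:3](OC(F)(F)F)[C@@:8]1(F)[F:9]`. As drawn, from left to right, this step is an addition of a singlet carbene to an alkyne (a cyclopropene forms). Left side, first molecule: difluorocarbene, `F[C:8][F:9]`, a neutral carbon, C8, whose only two neighbours are fluorines, one of them F9. Second molecule: `CC[C:6]#[C:3]OC(F)(F)F`, an open-chain alkyne with its triple bond between C6 and C3. C6 carries an ethyl group. C3 carries the oxygen of a trifluoromethoxy group, and that oxygen links C3 to a carbon holding three fluorines. The two ends of the alkyne are therefore substituted differently. Right side: one molecule, `CC[C:6]1=[C:3](OC(F)(F)F)[C:8]1(F)[F:9]`, built around a three-membered ring of carbons with one double bond in it. That double bond is C6-C3, triple on the left and double on the right. C8 is the ring carbon outside the double bond, and it bears the two fluorines. Counting neighbours: C6 and C3 each have two on the left and three on the right, while C8 has two on the left and four on the right. No hydrogen sits on C6, C3 or C8. The left side holds two molecules, and the right side holds one.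

All energies are electronic energies in the gas phase; a reaction energy is the difference between the separate, relaxed molecules of the two sides; the geometries come from B3LYP-D3(BJ)/def2-SVP and stay the same at both levels. For this step the calculation gives a reaction energy of -64.5 kcal/mol at B3LYP-D3(BJ)/def2-SVP and of -58.9 kcal/mol at ωB97M-V/def2-TZVP: a shift of +5.6 kcal/mol. Among the 239 steps counted for this class, the shift has a median of +6.1 kcal/mol, eight of ten from +5.0 kcal/mol to +7.3 kcal/mol; among those counted, this step lies inside that span. With a further step of this class in hand, add 6.1 kcal/mol to the value at B3LYP-D3(BJ)/def2-SVP, and the result estimates its reaction energy at ωB97M-V/def2-TZVP, allowing 1.2 kcal/mol, that span's farthest reach from its median; the margin tells how well the one level can stand in for the other in this class, not how accurate either is. Applied to this step, the rule turns -64.5 kcal/mol into -58.4 kcal/mol (plus 6.1 kcal/mol), against -58.9 kcal/mol at ωB97M-V/def2-TZVP, a gap of 0.5 kcal/mol, inside the margin.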